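The bonds to be made and broken are read off the labelled reaction `C[C@@H:9]1[CH:7]=[C:5](c2ncco2)[CH2:3][C:8]1=[O:2]>>C/[CH:9]=[CH:7]/[C:5](c1ncco1)=[CH2:3].[C-:8]#[O+:2]`. As drawn, from left to right, this step is a cheletropic loss of carbon monoxide from a cyclic ketone to a diene. The reactant is a five-membered cyclic ketone whose ring also holds one carbon-carbon double bond. Its ring atoms are the carbonyl carbon C8, which carries O2, then C9, C7, C5 and C3, with C3 closing back onto C8. C9 carries a methyl group and one hydrogen and is a stereocentre; C7 carries one hydrogen; C3 is a methylene carbon; C5 carries an oxazole ring, attached through the ring carbon between the ring nitrogen and the ring oxygen. Two bonds break, C9-C8 and C3-C8, and both end at C8. C8 leaves with O2 as carbon monoxide, drawn with a negative formal charge on C8 and a positive one on O2, and C8-O2 rises to a triple bond. The other product is an open-chain conjugated diene, and no pair of atoms in it is newly joined. In this diene C9-C7 rises to a double bond, C5-C3 rises to a double bond, and C7-C5 drops to a single bond. The C9-C7 double bond is drawn trans, with the methyl group and C5 on opposite sides. The comparison is of electronic energies in the gas phase; reaction energies are differences between the separate, relaxed molecules of the two sides; one set of geometries, optimised at B3LYP-D3(BJ)/def2-SVP, serves both levels. The reaction energy of this step is 24.4 kcal/mol at M06-2X/def2-TZVP, 25.9 kcal/mol at ωB97M-V/def2-TZVP: a shift of +1.5 kcal/mol. Among the 454 steps counted for this class, the shift has its median at +1.8 kcal/mol; +1.0 kcal/mol to +2.6 kcal/mol holds eight of ten; this step is among those counted and lies inside that span. On a further step of the class, its reaction energy at M06-2X/def2-TZVP plus 1.8 kcal/mol stands for the one at ωB97M-V/def2-TZVP; the margin is 0.8 kcal/mol, that span's farthest reach from its median; it is the shift's spread that the margin measures: how near either level comes to the true value is another matter. For this step the rule yields 24.4 kcal/mol plus 1.8 kcal/mol, that is 26.2 kcal/mol, against 25.9 kcal/mol at ωB97M-V/def2-TZVP, 0.3 kcal/mol away, inside the margin.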